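Question: for the cycloaddition `COC(=O)[C:2](C#N)=[N+:1]=[N-:4].CO[CH:6]=[CH2:8]>>COC(=O)[C@@:2]1(C#N)[N:1]=[N:4][CH2:8][C@@H:6]1OC`, how high is the barrier, how long are the two forming bonds at the saddle point, and where on the path does that saddle point lie?

The forecaster could see the two drawn reactants, the drawn product, and the list of bonds that change. It could see no energy, no distance and no bond order from the calculation. The structures themselves say this much: partner A is `COC(=O)[C:2](C#N)=[N+:1]=[N-:4]`, which bears N1, C2 and N4, and partner B is `[CH2:8]=[CH:6]OC`, which bears C6 and C8. In partner A the carbon C2 bears a methyl ester group and a cyano group and is joined to N1, which in turn is joined to the terminal N4. In partner B the carbon C6 bears a methoxy group, and C8 is the methylene end of the double bond. In the product C2-C6 is a new bond and N4-C8 is a new bond, so a ring closes. That drawn ring has five members, with a nitrogen-nitrogen double bond inside it.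

From these structures the forecaster reasoned as follows. The forecaster thought that the ester and cyano groups on C2 would pull electron density out of partner A, and that N4 would become its electrophilic end. It reasoned that the methoxy group on C6 would push density toward C8, so that C8 should be the nucleophilic end of partner B. The forecaster concluded that the filled orbital of partner B should meet the empty orbital of partner A. The two new bonds were therefore expected to form unevenly, with N4-C8 expected to be the shorter contact at the saddle point and C2-C6 expected to be the longer one. The forecaster judged that the s-trans arrangement should cost something, but that the pairing of the two partners should keep the barrier down. It reasoned that the saddle point should come early, since one bond would hardly have started and the ring would still be open.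

Now the calculation, starting with the course of the path: the path runs in one stage, and the reacting atoms form a ring of five atoms at the saddle point, where the ester carbonyl group is s-trans to the reacting C2-N1 double bond. The frontier orbitals of the separate molecules come next, where the gap from the HOMO of partner A to the LUMO of partner B at B3LYP-D3(BJ)/def2-SVP, 8.1 eV, is larger than the gap from the HOMO of partner B to the LUMO of partner A at B3LYP-D3(BJ)/def2-SVP, 3.2 eV.

The geometry is the next question. The optimised saddle point has C2-C6 at 2.38 Å at the transition state. For this carbon-carbon contact, the forecast of 2.55 Å for C2-C6 is 0.17 Å longer than the calculated value. The other contact is found as N4-C8 at 1.98 Å. The forecast of 2.05 Å for N4-C8 is 0.07 Å longer than the calculated value and counts as a hit. At the far end the ring shows C2-C6 at 1.57 Å at the product end of the path and N4-C8 at 1.47 Å.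

How far have the bonds come in terms of bond order? A word on definitions: the bond orders are of Wiberg's kind, in the IAO basis and the charges are IAO charges, at B3LYP-D3(BJ)/def2-SVP. Within that scheme, the bond order of N4-C8 at the transition state, 0.49, is larger than that of C2-C6, 0.26. Expressed as progress, C2-C6 stands at 28% of its change in bond order at the transition state, and N4-C8 stands at 49% of its change in bond order. The bonds inside the two partners stand as C2-N1 with a bond order of 1.10, C6-C8 with a bond order of 1.39 and N1-N4 with a bond order of 2.24. A single index of the evenness is a synchronicity of 0.74 at the transition state. For the two new bonds as a pair, on average the two forming bonds stand at 39% of their change in bond order at the transition state. On the place of the saddle point along the path: the blind forecast that the transition state would be early holds: the transition state is early.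

The energies remain. Their convention is stated once: the level is ωB97M-V/def2-TZVP//B3LYP-D3(BJ)/def2-SVP in the gas phase and the energies are given in electronic energy, unless something else is named; a barrier is counted from the complex of the two partners. The ring closure comes with a reaction energy in electronic energy between the minima at the two ends of the path at ωB97M-V/def2-TZVP//B3LYP-D3(BJ)/def2-SVP in the gas phase that comes to -19.4 kcal/mol. A continuum of solvent was also tried: going from the gas phase to the SMD (solvation model based on density) continuum model of acetonitrile at B3LYP-D3(BJ)/def2-SVP, in electronic energy, lowers the barrier, counted from the separated molecules, by 1.1 kcal/mol. Among the other functionals applied to the same structures, one finds a 23.0 kcal/mol barrier in electronic energy above the complex of the two partners at B3LYP-D3(BJ)/def2-SVP in the gas phase. A further one yields a 24.6 kcal/mol barrier in electronic energy above the complex of the two partners at M06-2X/6-31G(d)//B3LYP-D3(BJ)/def2-SVP in the gas phase. The climb to the saddle point itself comes out as a 26.3 kcal/mol barrier in electronic energy above the complex of the two partners at ωB97M-V/def2-TZVP//B3LYP-D3(BJ)/def2-SVP in the gas phase. As to the height, the blind forecast of 12.0 kcal/mol for the barrier in electronic energy above the complex of the two partners at ωB97M-V/def2-TZVP//B3LYP-D3(BJ)/def2-SVP in the gas phase lies 14.3 kcal/mol under the calculated value.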